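Which bonds have to break and which have to change in `F[C:1]1=[CH:2][CH2:3][N:9]=[N:7][C@H:4]1c1ccccc1>>F/[C:1]([CH:2]=[CH2:3])=[CH:4]/c1ccccc1.[N:9]#[N:7]`, and what stands on each side of it?

The bonds to break are C3-N9 and C4-N7, the two links that tie the nitrogen pair into the ring. The step drawn here, read from left to right, is a retro-Diels-Alder loss of dinitrogen from a 3,6-dihydropyridazine to a diene.

The left side is one molecule, a six-membered ring of four carbons and two nitrogens. The right side holds two molecules: the open-chain diene `[CH2:3]=[CH:2]/[C:1](F)=[CH:4]\c1ccccc1`, with a phenyl group at one end of its carbon chain, and dinitrogen, `[N:9]#[N:7]`. No pair of atoms that stands unbonded on the left is bonded on the right. The new bonding lies within pairs that are already joined. N7-N9 rises to a triple bond. Along the carbon chain, which runs C3, C2, C1, C4, both C3-C2 and C1-C4 rise to double bonds, and C2-C1 drops to a single bond. C1 carries a fluorine and no hydrogen, and C2 carries one hydrogen. C3 is a methylene group in the ring and the methylene end of the diene. C4 carries the phenyl group and one hydrogen; on the left it is a stereocentre, and on the right the phenyl group stands trans to the fluorine across C1-C4.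

Each reaction energy is taken between the separate, relaxed molecules of the two sides; electronic energies in the gas phase are used throughout; the geometries come from B3LYP-D3(BJ)/def2-SVP and stay the same at both levels. At B3LYP-D3(BJ)/def2-SVP this step's reaction energy is -36.4 kcal/mol; at ωB97M-V/def2-TZVP it is -40.0 kcal/mol; the shift is -3.6 kcal/mol. Among the 345 steps counted for this class, shifts run from -6.5 kcal/mol to -3.4 kcal/mol in eight cases of ten, with a median of -5.0 kcal/mol; this step is among those counted and lies inside that span. For a further step in this class, take 5.0 kcal/mol off the value at B3LYP-D3(BJ)/def2-SVP, and the result estimates that step's reaction energy at ωB97M-V/def2-TZVP, with a margin of 1.6 kcal/mol (how far that span reaches from its median); what the margin covers is the shift's spread among the counted steps, not the error of either level. Worked on this step, -36.4 kcal/mol less 5.0 kcal/mol makes -41.4 kcal/mol, where ωB97M-V/def2-TZVP gives -40.0 kcal/mol, 1.4 kcal/mol away, inside the margin.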